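The question: for the step `C/[CH:3]=[S+:1]/[O-:4].FC(F)(F)[C:6]1=[CH:9]CCCC1>>C[C@H:3]1[S:1][O:4][C@@H:9]2CCCC[C@:6]12C(F)(F)F`, how high is the barrier, how long are the two forming bonds at the transition state, and where on the path does that transition state lie?

Seeing the two structures, the forecaster thought the barrier would come from the loss of pi bonding and from bending both molecules into the new ring. As drawn, from left to right, this step is a 1,3-dipolar cycloaddition of a sulfine (a thiocarbonyl oxide) to an alkene. Partner A is `C/[CH:3]=[S+:1]/[O-:4]`, which bears S1, C3 and O4, and partner B is `FC(F)(F)[C:6]1=[CH:9]CCCC1`, which bears C6 and C9.

As drawn, C3 carries a methyl group and a hydrogen and is doubly bonded to S1, which also bears O4. Partner B has a ring of six carbons, with the trifluoromethyl group on C6 and a hydrogen on C9, and these two ring atoms are doubly bonded. Two bonds form, C3-C6 and O4-C9, and the product holds a ring of five atoms: C3, S1, O4, C9 and C6. C3-S1 and C6-C9 each drop to a single bond.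

The forecaster reasoned that negative charge from O4 would be relayed through S1 onto C3, which would make C3 the nucleophilic end. It reasoned that the trifluoromethyl group would pull electron density from the double bond and would deplete C9 more than C6. The forecaster expected the contact at C6 to trail because it would join C3 to a fully substituted centre. The less substituted C9 should let O4 come closer to bonding distance at the transition state. The forecaster argued that C3-C6 would stay the longer of the two forming bonds. It judged that a relatively unreactive dipole and a tetrasubstituted centre in the making would both push the barrier up. The forecaster concluded that both forming bonds would be midway to their final form at that point, and that the transition state would be central.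

In the calculation the saddle point has a single imaginary frequency of 412i cm-1. Along the path the bonds change in one stage. Along the path C3-C6 and O4-C9 change together. Within the motion across the saddle, of the stretching of the two forming bonds in the imaginary mode, C3-C6 makes up 57%, and of the stretching of the two forming bonds in the imaginary mode, O4-C9 makes up 43%.

Now the distances. The optimised structure has C3-C6 at 2.23 Å at the transition state. On this contact, the forecast of 2.35 Å for C3-C6 was 0.12 Å too long, which counts as a hit. The oxygen end shows O4-C9 at 2.09 Å. The forecast of 2.05 Å for O4-C9 was 0.04 Å too short, which counts as a hit. The path closes with C3-C6 at 1.56 Å at the product end of the path and O4-C9 at 1.42 Å.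

How far have the bonds come at the saddle point? By bond order is meant the Wiberg bond order in the IAO basis, by charge the IAO charge, at B3LYP-D3(BJ)/def2-SVP. On that measure the forming bonds stand at a bond order of 0.39 for C3-C6 at the transition state and a bond order of 0.36 for O4-C9. Around the rest of the reacting ring come a bond order of 1.31 for C3-S1, a bond order of 1.41 for C6-C9 and a bond order of 1.13 for S1-O4. C3-C6 has covered 40% of the way to its product bond order, and O4-C9 has covered 37% of the way to its product bond order. The two forming bonds have made 38% of their change in bond order on average. The blind forecast that the transition state would be central does not hold: the saddle point is early.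

Which pair of frontier orbitals lies closer? Partner A has the HOMO of partner A at -6.7 eV at B3LYP-D3(BJ)/def2-SVP and the LUMO of partner A at -2.0 eV at B3LYP-D3(BJ)/def2-SVP. Partner B has the HOMO of partner B at -7.3 eV at B3LYP-D3(BJ)/def2-SVP and the LUMO of partner B at -0.3 eV at B3LYP-D3(BJ)/def2-SVP. The gap from the HOMO of partner A to the LUMO of partner B at B3LYP-D3(BJ)/def2-SVP, 6.4 eV, is larger than the gap from the HOMO of partner B to the LUMO of partner A at B3LYP-D3(BJ)/def2-SVP, 5.3 eV. The charge at the saddle point moves accordingly: partner A has taken up 0.06 e of charge at the transition state, and partner B has given up 0.06 e of charge at the transition state.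

What remains is the energy of the step. The level is ωB97M-V/def2-TZVP//B3LYP-D3(BJ)/def2-SVP in the gas phase and the energies are given in electronic energy, unless something else is named; a barrier is counted from the complex of the two partners. Over the whole path the calculation gives a -26.2 kcal/mol reaction energy in electronic energy between the minima at the two ends of the path at ωB97M-V/def2-TZVP//B3LYP-D3(BJ)/def2-SVP in the gas phase. For the height of the climb, with the saddle point and the minima on both sides kept as optimised at B3LYP-D3(BJ)/def2-SVP, the barrier in electronic energy above the complex of the two partners in the gas phase comes to 18.3 kcal/mol at B3LYP-D3(BJ)/def2-SVP, 17.1 kcal/mol at PBE0-D3(BJ)/def2-SVP, 23.9 kcal/mol at PBE0-D3(BJ)/def2-TZVP, 21.8 kcal/mol at ωB97X-D/def2-SVP and 26.9 kcal/mol at ωB97M-V/def2-TZVP. The blind forecast of 20.0 kcal/mol for the barrier in electronic energy above the complex of the two partners at ωB97M-V/def2-TZVP//B3LYP-D3(BJ)/def2-SVP in the gas phase was 6.9 kcal/mol too low.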